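Which bonds change in the step `[CH:5]#[N+:9][CH2-:6].C[C:3]1=[CH:4]C1>>C[C@@:3]12C[C@@H:4]1[CH:5]=[N:9][CH2:6]2`, and what stands at its reacting atoms?

In `[CH:5]#[N+:9][CH2-:6]`, C5 bears one hydrogen and the methylene end C6 bears two; the positive formal charge stands on N9 and the negative one on C6. In `C[C:3]1=[CH:4]C1`, the double bond C3-C4 lies inside a three-membered ring; C3 bears a methyl group and C4 a hydrogen.

As drawn, from left to right, this step is a 1,3-dipolar cycloaddition of a nitrile ylide to an alkene.

The product side holds the single molecule `C[C@@:3]12C[C@@H:4]1[CH:5]=[N:9][CH2:6]2`, with no formal charges and a five-membered ring fused to a three-membered ring. Two bonds form: C5-C4 joins the hydrogen-bearing end of the ylide to the hydrogen-bearing alkene carbon, and C6-C3 joins the methylene end to the methyl-bearing carbon. C3-C4 drops to a single bond. The carbon-nitrogen triple bond of the ylide is drawn as a double bond on the product side. Both new bonds end on the two atoms shared by the rings, so the methyl group stands on a ring-fusion carbon.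

For both reaction energies the reactant side's energy is taken off the product side's: a difference between the separate, relaxed molecules of the two sides; the geometries, the harmonic frequencies and the energies all come from one level, B3LYP-D3(BJ)/def2-SVP in the gas phase; in this class two molecules become one; free energies are for ideal gases at 298.15 K, each species at 1 atm. This step's reaction energy: -94.1 kcal/mol in electronic energy, -73.9 kcal/mol in free energy; the correction is +20.2 kcal/mol. +15.1 kcal/mol is the entropy term by itself: two freely moving molecules have become one, which trades translation and rotation for vibration; the remaining +5.1 kcal/mol of the correction comes from zero-point energy and thermal enthalpy. Taking every class together, over 22,021 computed steps in which two molecules become one, none larger than 28 non-hydrogen atoms, the median of the corrections is +18.1 kcal/mol and four in five fall between +16.1 kcal/mol and +19.7 kcal/mol; where no class is known, add 18.1 kcal/mol to the electronic reaction energy and keep a margin of 2.0 kcal/mol. The margin is too narrow for some kinds of joining, though, whose correction is only about 15 kcal/mol. Counting this class alone, 262 steps give a median correction of +19.4 kcal/mol, four in five between +18.3 kcal/mol and +20.3 kcal/mol; this step lies inside that range. The class's rule gives a further step's reaction energy in free energy as its electronic reaction energy plus 19.4 kcal/mol, give or take 1.1 kcal/mol, that range's farthest reach from its median; the two margins come from how far the corrections scatter; the error of the level itself is in neither. Here the rule by the count of molecules yields -76.0 kcal/mol and the calculation -73.9 kcal/mol: a gap of 2.1 kcal/mol, outside that rule's margin of 2.0 kcal/mol. By the class's median, -94.1 kcal/mol plus 19.4 kcal/mol, the estimate for this step is -74.7 kcal/mol: a gap of 0.8 kcal/mol to the computed -73.9 kcal/mol, inside the class's margin of 1.1 kcal/mol; here the class's rule comes nearer.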